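Before any energy, what does the drawing itself show? `CO[C:7]1=[CH:4][CH:8]=[CH:2]C1.FC(F)[CH:5]=[O:9]>>CO[C@:7]12C[C@H:2]([CH:8]=[CH:4]1)[C@H:5](C(F)F)[O:9]2` In the five-membered ring on the left, C7 carries the methoxy group and is doubly bonded to C4, while C2 carries hydrogen and is doubly bonded to C8. A methylene carbon joins C2 and C7. In the aldehyde, C5 carries the difluoromethyl group and a hydrogen, and O9 is its oxygen. Which bonds have to change? C2-C5 forms and C7-O9 forms. C4-C7 drops to a single bond, C2-C8 drops to a single bond, C5-O9 drops to a single bond, and C8-C4 rises to a double bond. As drawn, from left to right, this step is a hetero-Diels-Alder reaction of a diene with a heterodienophile.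

Where do the structures behind the energies come from? The saddle point and the minima on both sides were optimised at B3LYP-D3(BJ)/def2-SVP in gas phase. At the saddle point the reacting atoms form a ring of six atoms, and the transition state is endo. Two questions stay open: how high is the barrier, and what number does each other level give on those structures?

The level is B3LYP-D3(BJ)/def2-SVP in the gas phase, the energies are given in electronic energy and a barrier is counted from the separated molecules, unless something else is named. The calculation finds a 2.2 kcal/mol barrier in electronic energy above the separated molecules at B3LYP-D3(BJ)/def2-SVP in the gas phase. The overall balance comes to a reaction energy of -18.5 kcal/mol in electronic energy between the separate, relaxed molecules of the two sides at B3LYP-D3(BJ)/def2-SVP in the gas phase.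

What part of that barrier belongs to the dispersion term? At B3LYP-D3(BJ)/def2-SVP, in electronic energy, the D3(BJ) dispersion term lowers the barrier, counted from the separated molecules, by 7.2 kcal/mol. The next level uses the same basis set and brings a 9.4 kcal/mol barrier in electronic energy above the separated molecules at B3LYP/def2-SVP//B3LYP-D3(BJ)/def2-SVP in the gas phase. Its balance for the step is a reaction energy of -11.5 kcal/mol in electronic energy between the separate, relaxed molecules of the two sides at B3LYP/def2-SVP//B3LYP-D3(BJ)/def2-SVP in the gas phase.

What happens with the basis set exchanged? The result is an 8.6 kcal/mol barrier in electronic energy above the separated molecules at B3LYP/6-31G(d)//B3LYP-D3(BJ)/def2-SVP in the gas phase, and the balance is a reaction energy of -12.2 kcal/mol in electronic energy between the separate, relaxed molecules of the two sides at B3LYP/6-31G(d)//B3LYP-D3(BJ)/def2-SVP in the gas phase. Against the reference, with B3LYP-D3(BJ)/def2-SVP as the reference, B3LYP/6-31G(d)//B3LYP-D3(BJ)/def2-SVP gives a barrier, counted from the separated molecules, that is 6.4 kcal/mol higher, in electronic energy in the gas phase.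

Does a further functional on that basis set give another number? The answer is a 3.4 kcal/mol barrier in electronic energy above the separated molecules at M06-2X/6-31G(d)//B3LYP-D3(BJ)/def2-SVP in the gas phase, beside a reaction energy of -26.1 kcal/mol in electronic energy between the separate, relaxed molecules of the two sides at M06-2X/6-31G(d)//B3LYP-D3(BJ)/def2-SVP in the gas phase. With B3LYP-D3(BJ)/def2-SVP as the reference, M06-2X/6-31G(d)//B3LYP-D3(BJ)/def2-SVP gives a barrier, counted from the separated molecules, that is 1.2 kcal/mol higher, in electronic energy in the gas phase.

And with that functional on another basis set? Here stands a 6.8 kcal/mol barrier in electronic energy above the separated molecules at M06-2X/def2-TZVP//B3LYP-D3(BJ)/def2-SVP in the gas phase, beside a reaction energy of -20.0 kcal/mol in electronic energy between the separate, relaxed molecules of the two sides at M06-2X/def2-TZVP//B3LYP-D3(BJ)/def2-SVP in the gas phase. With B3LYP-D3(BJ)/def2-SVP as the reference, M06-2X/def2-TZVP//B3LYP-D3(BJ)/def2-SVP gives a barrier, counted from the separated molecules, that is 4.6 kcal/mol higher, in electronic energy in the gas phase.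

One level remains to be checked. It brings a 4.7 kcal/mol barrier in electronic energy above the separated molecules at ωB97X-D/def2-SVP//B3LYP-D3(BJ)/def2-SVP in the gas phase, beside a reaction energy of -23.4 kcal/mol in electronic energy between the separate, relaxed molecules of the two sides at ωB97X-D/def2-SVP//B3LYP-D3(BJ)/def2-SVP in the gas phase. With B3LYP-D3(BJ)/def2-SVP as the reference, ωB97X-D/def2-SVP//B3LYP-D3(BJ)/def2-SVP gives a barrier, counted from the separated molecules, that is 2.5 kcal/mol higher, in electronic energy in the gas phase.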